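`CN(C)c1ccc([C:9]2=[CH:1][CH2:8][CH2:6]2)cc1>>CN(C)c1ccc([C:9]([CH:1]=[CH2:8])=[CH2:6])cc1`

`O=C(C(F)(F)F)[C:9]1=[CH:1][CH2:8][CH2:6]1>>O=C(C(F)(F)F)[C:9]([CH:1]=[CH2:8])=[CH2:6]`

The pair shown is made of two reactions of a single class: from left to right as drawn, an electrocyclic ring opening of a cyclobutene each time.

One group separates the two structures: the substituent on C9, which is a 4-(dimethylamino)phenyl ring in the 4-(dimethylamino)phenyl member and a trifluoroacetyl group in the trifluoroacetyl member. On the left-hand side of each reaction stands a substituted cyclobutene, a four-membered carbon ring with one double bond. Its ring atoms run C9, C1, C8, C6 and back to C9. On the right-hand side stands an open-chain diene with no cyclobutene ring left. The same bonds change in both members. C8-C6 breaks. C1-C9 drops to a single bond. C1-C8 rises to a double bond, and C9-C6 rises to a double bond. That leaves C8 and C6 as methylene ends. On both sides of both reactions, the changed group is attached directly to C9, an atom whose bonds change. In the 4-(dimethylamino)phenyl member, a ring carbon of the aryl group is the atom bonded to C9, and the dimethylamino nitrogen stands further off, at the para position. In the trifluoroacetyl member, the carbonyl carbon is the atom bonded to C9, and the oxygen and the trifluoromethyl group stand further off.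

Two reaction energies within 1.0 kcal/mol of each other are too close to call; otherwise the more negative one is named as the lower; either member's reaction energy is a difference between the reactant and the product, each at its lowest located minimum: right-hand side less left-hand side; the level B3LYP-D3(BJ)/def2-SVP and electronic energy are common to the four reaction energies; reactants and products keep their gas-phase structures, and the solvent model is applied to these in a single-point calculation.

Taken in the gas phase, the reaction energy is -5.7 kcal/mol in the 4-(dimethylamino)phenyl member's case and -4.3 kcal/mol in the trifluoroacetyl member's; the 4-(dimethylamino)phenyl member's reaction energy is the lower of the two, by 1.4 kcal/mol.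

The 4-(dimethylamino)phenyl member has a reaction energy of -5.8 kcal/mol in a conductor-like polarizable continuum model of toluene, the trifluoroacetyl member one of -4.1 kcal/mol; the difference comes to 1.7 kcal/mol, and the lower value belongs to the 4-(dimethylamino)phenyl member.

On paper, the trifluoroacetyl member's reaction forwards and the 4-(dimethylamino)phenyl member's backwards add up to an exchange, whose energy is the trifluoroacetyl member's reaction energy less the 4-(dimethylamino)phenyl member's.

Between the gas phase and the conductor-like model of toluene the shifts in reaction energy are -0.1 kcal/mol for the 4-(dimethylamino)phenyl member, +0.2 kcal/mol for the trifluoroacetyl member; the difference between the two changes by 0.3 kcal/mol, from +1.4 kcal/mol to +1.7 kcal/mol.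

The count for this class covers 177 pairs built from 120 reactions: this change of medium shifts a reaction energy by 0.4 kcal/mol and the difference within a pair by 0.2 kcal/mol, median sizes; in eight pairs out of ten the difference changes by at most 0.4 kcal/mol; a lower member is named in the gas phase in 114 pairs; in the conductor-like model of toluene that member stays lower in 108, gives way in none, and the call is too close in 6; this pair is part of that count.

For a pair of the class that was not counted, take the difference in the conductor-like model of toluene to be its value in the gas phase: within 0.4 kcal/mol of that value eight times out of ten; in 108 of the 114 ranked pairs the lower member stays the same; the 0.2 kcal/mol of a difference compares with 0.4 kcal/mol for a reaction energy on its own: at least double; what is measured is the change of medium, not the error of the continuum model.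

For this pair the rule is off by 0.3 kcal/mol, a miss within the 0.4 kcal/mol that covers eight pairs in ten; in the gas phase as in the conductor-like model of toluene, the lower reaction energy belongs to the 4-(dimethylamino)phenyl member.

How often such an estimate holds was counted on some computed cases of the class; for further cases it may hold less often.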